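How high is the barrier for `CO[c:4]1[cH:3][cH:6]o[cH:9]1.COC(OC)[CH:7]=[O:2]>>COC(OC)[C@H:7]1[C@@H:6]2O[C@@H:9]([C:4](OC)=[CH:3]2)[O:2]1`, and what does its transition state look like?

The forecaster's first thought on seeing these structures was that the five-membered ring would act as the diene, with C6 and C9 as its two ends. The aldehyde group would then be the dienophile, with C7 and O2 as the atoms that join the ring.

Let us read the drawing together before going on. As drawn, from left to right, this step is a hetero-Diels-Alder reaction of a diene with a heterodienophile. Partner A is `CO[c:4]1[cH:3][cH:6]o[cH:9]1`, which bears C3, C4, C6 and C9, and partner B is `COC([CH:7]=[O:2])OC`, which bears O2 and C7. Two bonds form, C6-C7 and C9-O2. C4 carries the methoxy group, and C7 carries the dimethoxymethyl group. In the product, C3-C4 rises to a double bond, C6-C3 and C4-C9 each drop to a single bond, and C7-O2 drops to a single bond. C9 ends up bonded to two oxygens.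

Now back to the forecast, one question at a time. The forecaster reasoned that partner A would have to give up the stabilization of its ring. It thought that an aldehyde with no catalyst would be a poor dienophile. The forecaster argued that both points would raise the barrier. The forecaster expected only a small energy gain at best, since a bridged bicyclic product would form. It reasoned that the transition state should then sit midway along the path.

The two new bonds got their own thought. The forecaster reasoned that the methoxy group on C4 would make the diene richer in electrons, with the effect felt mostly at C9. It judged C7 to be the electrophilic end of the carbonyl group. The forecaster expected C6-C7 to be the more developed of the two new bonds. It expected C9-O2 to be still long at the transition state.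

Now we can turn to the calculation, and one convention comes with it: the level is ωB97M-V/def2-TZVP//B3LYP-D3(BJ)/def2-SVP in the gas phase, the energies are given in electronic energy and a barrier is counted from the separated molecules, unless something else is named. Among the orbitals of the two partners, the gap from the HOMO of partner B to the LUMO of partner A at B3LYP-D3(BJ)/def2-SVP, 7.3 eV, is larger than the gap from the HOMO of partner A to the LUMO of partner B at B3LYP-D3(BJ)/def2-SVP, 4.7 eV. The step as a whole comes out with a reaction energy that comes to -7.8 kcal/mol between the separate, relaxed molecules of the two sides, in electronic energy at ωB97M-V/def2-TZVP//B3LYP-D3(BJ)/def2-SVP in the gas phase.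

How much does it take to reach the transition state? Both molecules have to be reshaped on the way, and the electronic distortion energy of partner A at B3LYP-D3(BJ)/def2-SVP in the gas phase, 28.3 kcal/mol, is larger than that of partner B, 20.8 kcal/mol. Against that cost stands an electronic interaction energy of -30.8 kcal/mol between the two distorted partners at the transition state at B3LYP-D3(BJ)/def2-SVP in the gas phase. The 28.3 kcal/mol of electronic energy to distort partner A, the 20.8 kcal/mol of electronic energy to distort partner B and the electronic interaction energy of -30.8 kcal/mol between them add up to the barrier of 18.3 kcal/mol in electronic energy above the separated molecules at B3LYP-D3(BJ)/def2-SVP in the gas phase. The height to carry forward is a barrier that comes to 20.1 kcal/mol above the separated molecules, in electronic energy at ωB97M-V/def2-TZVP//B3LYP-D3(BJ)/def2-SVP in the gas phase. The blind forecast of 27.0 kcal/mol for the barrier in electronic energy above the separated molecules at ωB97M-V/def2-TZVP//B3LYP-D3(BJ)/def2-SVP in the gas phase lies 6.9 kcal/mol over the calculated value.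

Next, look at the carbon-carbon bond. The path ends with C6-C7 measuring 1.57 Å at the product end of the path, and the optimised transition state has C6-C7 measuring 1.84 Å at the transition state. The forecast of 2.05 Å for C6-C7 is 0.21 Å longer than the calculated value.

The carbon-oxygen bond is the other one to inspect. Its end of the path has C9-O2 measuring 1.45 Å at the product end of the path, and the saddle point shows C9-O2 measuring 2.06 Å at the transition state. The forecast of 2.35 Å for C9-O2 is 0.29 Å longer than the calculated value.

Lengths are one way to describe a bond, and bond orders are another. Bond orders are Wiberg bond orders in the IAO basis and charges are IAO charges, at B3LYP-D3(BJ)/def2-SVP. The two forming bonds stand at C6-C7 with a bond order of 0.60 at the transition state and C9-O2 with a bond order of 0.34. The ring bonds read C3-C4 with a bond order of 1.50, C6-C3 with a bond order of 1.19 and C4-C9 with a bond order of 1.20. The carbonyl bond stands at C7-O2 with a bond order of 1.34.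

Charges belong beside these figures. The oxygen starts with a charge of -0.37 e on O2 at the reactant end of the path and reaches a charge of -0.50 e on O2 at the transition state. Its ring carbon starts with a charge of -0.08 e on C9 at the reactant end of the path and reaches a charge of 0.12 e on C9 at the transition state.

Finally, how far along is the transition state? Along the path the bonds change in one stage. C6-C7 has made 64% of its change in bond order at the transition state, and C9-O2 has made 38% of its change in bond order. At the transition state, C9-O2 is less advanced than C6-C7. The two forming bonds have made 51% of their change in bond order on average at the transition state. The blind forecast that the transition state would be central holds: the saddle point is central.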